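`C[C:3]1=[CH:5][C:7](=O)[C@@:2]1(C)c1cccnc1`

The four-membered ring of the reactant is built from the carbons C2, C3, C5 and C7, in that sequence. C2 is the one saturated ring atom, a quaternary stereocentre that carries a methyl group and a pyridine ring, attached through the ring position beta to the pyridine nitrogen. C3 carries another methyl group, C5 carries a single hydrogen, and C7 carries the carbonyl oxygen. The ring double bond joins C3 to C5, and C2 is flanked by the carbonyl carbon C7 on one side and by the alkene carbon C3 on the other. The reaction as drawn is `C[C:3]1=[CH:5][C:7](=O)[C@@:2]1(C)c1cccnc1>>C/[C:3]([CH:5]=[C:7]=O)=[C:2](/C)c1cccnc1`. As drawn, from left to right, this step is an electrocyclic ring opening of a cyclobutenone to a vinylketene. Reactant and product are isomers: no atom enters or leaves. One sigma bond breaks, C7-C2, the ring bond between the carbonyl carbon and the quaternary carbon. C7-C5, a single bond in the reactant, rises to a double bond, and C7 now bears two double bonds, one to oxygen and one to C5. C3-C5 drops to a single bond, so C5 now links the new ketene unit to C3. C3-C2 rises to a double bond, and C2 now bears its methyl group and the pyridine ring on an alkene carbon, with the stereocentre gone. As drawn, the two methyl groups lie trans across C3-C2, which places the pyridine ring and C5 on opposite sides of that bond.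

Geometries from B3LYP-D3(BJ)/def2-SVP; on them electronic energies in the gas phase, barriers from the minimum at the reactant end of the path. From B3LYP-D3(BJ)/def2-SVP to B3LYP-D3(BJ)/def2-TZVP this step's barrier goes from 24.5 kcal/mol to 23.2 kcal/mol: by -1.3 kcal/mol. Eight of ten of the 95 steps of its class computed alike show a move between -1.9 kcal/mol and -1.1 kcal/mol, with a median of -1.4 kcal/mol: this step lies inside that span. In eight of ten or more of these steps the class's median, added to the barrier at B3LYP-D3(BJ)/def2-SVP, gave the barrier at B3LYP-D3(BJ)/def2-TZVP to within 0.5 kcal/mol: on a next step of the class computed alike allow for that much. On this step itself 24.5 kcal/mol with the median added gives 23.1 kcal/mol, 0.1 kcal/mol from the 23.2 kcal/mol at B3LYP-D3(BJ)/def2-TZVP: within that allowance; without the median added the miss is 1.3 kcal/mol; this step is one of the 95 steps counted.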